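Let us put the step on the board: `COc1ccc([N:5]=[N+:4]=[N-:1])cc1.CO[C:2]#[CH:8]>>COc1ccc(-[n:5]2[n:4][n:1][c:2](OC)[cH:8]2)cc1`. Start with the molecule on the left. An aryl ring sits directly on N5, and that ring carries a methoxy group para to the nitrogen. N5 is joined to N4 and N4 to the terminal N1, with a formal plus charge on N4 and a formal minus charge on N1. Now the other molecule. C2 and C8 are joined by a triple bond, C2 carries a methoxy group through its oxygen, and C8 carries a hydrogen. On the right, the aryl ring still sits on N5, the methoxy group still sits on C2, and C8 keeps its hydrogen. The product has a five-membered ring made up of N5, N4, N1, C2 and C8. Two bonds form: N5-C8 and N1-C2. So the carbon with the hydrogen ends up on the nitrogen with the aryl ring, and the carbon with the methoxy group ends up on the terminal nitrogen.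

The step drawn here, read from left to right, is a 1,3-dipolar cycloaddition of an azide to an alkyne.

The saddle point and the minima on both sides are optimised at B3LYP-D3(BJ)/def2-SVP, and every other level we discuss is a single point on those structures. How high is the saddle point at the level of the geometry? What do the other levels give, and how far does the number differ from level to level?

The level is B3LYP-D3(BJ)/def2-SVP in the gas phase, the energies are given in electronic energy and a barrier is counted from the separated molecules, unless something else is named. For this pair of molecules, the calculation gives a 15.4 kcal/mol barrier at B3LYP-D3(BJ)/def2-SVP in the gas phase, in electronic energy, above the separated molecules.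

We take up the level that keeps the same functional and changes the basis set. There the step has a 19.1 kcal/mol barrier at B3LYP-D3(BJ)/def2-TZVP//B3LYP-D3(BJ)/def2-SVP in the gas phase, in electronic energy, above the separated molecules. Now we change both functional and basis set. Here the step has a 20.0 kcal/mol barrier at M06-2X/6-31G(d)//B3LYP-D3(BJ)/def2-SVP in the gas phase, in electronic energy, above the separated molecules. A third functional remains, on the same basis set as the first of these single points. With it the step has a 23.9 kcal/mol barrier at ωB97X-D/def2-TZVP//B3LYP-D3(BJ)/def2-SVP in the gas phase, in electronic energy, above the separated molecules.

Now the other end of the path: how much energy lies between the two sides of the drawn equation? Taking the levels in the same order, the calculation finds a -79.6 kcal/mol reaction energy at B3LYP-D3(BJ)/def2-SVP in the gas phase, in electronic energy, between the separate, relaxed molecules of the two sides. Next comes a -72.2 kcal/mol reaction energy at B3LYP-D3(BJ)/def2-TZVP//B3LYP-D3(BJ)/def2-SVP in the gas phase, in electronic energy, between the separate, relaxed molecules of the two sides. Then we have a -85.4 kcal/mol reaction energy at M06-2X/6-31G(d)//B3LYP-D3(BJ)/def2-SVP in the gas phase, in electronic energy, between the separate, relaxed molecules of the two sides. The last of the four is a -79.1 kcal/mol reaction energy at ωB97X-D/def2-TZVP//B3LYP-D3(BJ)/def2-SVP in the gas phase, in electronic energy, between the separate, relaxed molecules of the two sides.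

Back to the saddle point, and to the question of how far each level stands from the level of the geometry. We keep the same order on the board. Going from B3LYP-D3(BJ)/def2-SVP to B3LYP-D3(BJ)/def2-TZVP//B3LYP-D3(BJ)/def2-SVP, in electronic energy in the gas phase, raises the barrier, counted from the separated molecules, by 3.7 kcal/mol. For the next pair, going from B3LYP-D3(BJ)/def2-SVP to M06-2X/6-31G(d)//B3LYP-D3(BJ)/def2-SVP, in electronic energy in the gas phase, raises the barrier, counted from the separated molecules, by 4.6 kcal/mol. And for the last pair, going from B3LYP-D3(BJ)/def2-SVP to ωB97X-D/def2-TZVP//B3LYP-D3(BJ)/def2-SVP, in electronic energy in the gas phase, raises the barrier, counted from the separated molecules, by 8.5 kcal/mol.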